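`C[N-:7][N+:6]#[C:4]C(F)(F)F.CCC(=O)/[CH:3]=[CH:1]\C`

Two bonds have to be made in this step, C4-C3 and N7-C1, and you can find both in the labelled reaction: `C[N-:7][N+:6]#[C:4]C(F)(F)F.CCC(=O)/[CH:3]=[CH:1]\C>>CCC(=O)[C@H:3]1[C:4](C(F)(F)F)=[N:6][N:7](C)[C@H:1]1C`. Read the left side with me. In the first partner, C4 carries the trifluoromethyl group and is drawn with a triple bond to N6, which holds the formal positive charge. N6 is joined by a single bond to N7, which holds the formal negative charge and a methyl group. In the second partner, C3 and C1 share a double bond; C3 carries the carbonyl group with its ethyl chain, and C1 carries a methyl group. Now look to the right of the arrow. What ring do you get? Walk round it: C3, C4, N6, N7, C1 and back to C3, five atoms in all. No drawn bond goes away entirely, but C3-C1 drops to a single bond, and C4-N6, drawn triple on the left, is drawn double on the right.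

The step drawn here, read from left to right, is a 1,3-dipolar cycloaddition of a nitrile imine to an alkene.

One convention for the energies you are about to meet: unless something else is named, barriers are counted from the complex of the two partners and given in electronic energy, in the gas phase, at B3LYP-D3(BJ)/def2-SVP. And one for the bonds: the bond orders are of Wiberg's kind, in the IAO basis.

Now walk the path from the reactant end, and keep your eye on the atom pairs C4 and C3, N7 and C1. In the calculation, the point at 3% of the stretch of the path in which the bonds change has an electronic energy at B3LYP-D3(BJ)/def2-SVP in the gas phase of 3.3 kcal/mol above the complex of the two partners, with 2.76 Å for C4-C3 (bond order 0.05), 2.65 Å for N7-C1 (0.07). With C4-C3 and N7-C1 in view, where does the transition state lie? The transition state lies at 35% of the stretch of the path in which the bonds change. And how high is the barrier to making C4-C3 and N7-C1? The calculation gives a 6.3 kcal/mol barrier above the complex of the two partners, in electronic energy at B3LYP-D3(BJ)/def2-SVP in the gas phase, and beside it stands a 9.0 kcal/mol barrier above the complex of the two partners, in electronic energy at ωB97M-V/def2-TZVP//B3LYP-D3(BJ)/def2-SVP in the gas phase. At the transition state the reacting atoms form a ring of five atoms, and the arrangement is s-cis: the non-reacting carbonyl group on C3 has its oxygen on the same side of its bond to C3 as the double bond C3-C1.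

How far have C4-C3 and N7-C1 changed at the transition state? The two forming bonds have made 23% of their change in bond order at the transition state, on average: by that measure (under 40% early, over 60% late) it is early; where it lies on the way, in per cent of the stretch, is another measure. Along the path the bonds change in one stage.

Go on along the path and read C4-C3 and N7-C1 once again: the point at 75% of the stretch of the path in which the bonds change has an electronic energy at B3LYP-D3(BJ)/def2-SVP in the gas phase of 14.8 kcal/mol below the complex of the two partners, with 1.94 Å for C4-C3 (bond order 0.73), 1.83 Å for N7-C1 (0.73). At 75% of that stretch the path is not yet at its end: the energy there lies 45.3 kcal/mol above the minimum at the product end of the path. The step has a -60.1 kcal/mol reaction energy between the minima at the two ends of the path, in electronic energy at B3LYP-D3(BJ)/def2-SVP in the gas phase.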